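One bond has to be made in `CC(C)(C)/[CH:3]=[C:5](/C(=[OH+])[CH:8]=[CH2:9])C(F)(F)F>>CC(C)(C)[C@H:3]1[CH2:9][CH+:8]C(O)=[C:5]1C(F)(F)F`, namely C9-C3, and the drawing shows no bond breaking outright. As drawn, from left to right, this step is a Nazarov cyclisation. Four further bonds change as drawn: C5-C3, C9-C8 and the carbon-oxygen bond each drop to a single bond, and the bond from C5 to the oxygen-bearing carbon rises to a double bond. The carbon between C5 and C8 carries the protonated oxygen on the left of the arrow and a hydroxyl group on the right, where it is double-bonded to C5. The formal positive charge, drawn on oxygen in the reactant, stands on C8 in the product. In the reactant C3 and C9 are the two ends of one chain that runs through C5, the oxygen-bearing carbon and C8, so joining them closes a ring. The product holds a five-membered carbocycle.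

Two groups sit next to the reacting atoms: C3 carries a tert-butyl group and one hydrogen, and C5 carries the trifluoromethyl group. C9 is a methylene end with no substituent. C3 becomes a stereocentre in the product as drawn.

How long is C9-C3 at the transition state, and how far has it come there? What has happened by then to C5-C3 and C9-C8? Do the charges on the two carbons that meet shift as they approach? How high is the barrier, and where does the step end?

The calculation locates a saddle point with a single imaginary frequency of 389i cm-1. The new bond has C9-C3 at 2.05 Å at the transition state, beside C9-C3 at 1.54 Å at the product end of the path. By bond order is meant the Wiberg bond order in the IAO basis, by charge the IAO charge, at B3LYP-D3(BJ)/def2-SVP. For three of the bonds in play, the optimised structure has a bond order of 0.45 for C9-C3 at the transition state, a bond order of 1.47 for C9-C8 and a bond order of 1.27 for C5-C3. Set against both ends of the path, C9-C3 has made 44% of its change in bond order, and the transition state is central. Along the path the bonds change in one stage.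

For the two carbons that meet, the calculation has C9 with a charge of -0.16 e at the reactant end of the path and C3 with a charge of 0.05 e. The same pair then shows C9 with a charge of -0.20 e at the transition state and C3 with a charge of 0.01 e.

With the saddle point described, the height of the climb comes next. Energies are given in electronic energy at ωB97M-V/def2-TZVP//B3LYP-D3(BJ)/def2-SVP in the gas phase, unless something else is named, and a barrier is counted from the minimum at the reactant end of the path. On the geometries optimised at B3LYP-D3(BJ)/def2-SVP, the saddle point's and those of the minima on both sides, the barrier in electronic energy above the minimum at the reactant end of the path in the gas phase comes to 16.6 kcal/mol at B3LYP-D3(BJ)/def2-SVP, 16.5 kcal/mol at M06-2X/6-311+G(d,p), 17.2 kcal/mol at M06-2X/def2-TZVP, 16.5 kcal/mol at ωB97X-D/6-311+G(d,p) and 16.8 kcal/mol at ωB97M-V/def2-TZVP. The step ends with a reaction energy in electronic energy between the minima at the two ends of the path at ωB97M-V/def2-TZVP//B3LYP-D3(BJ)/def2-SVP in the gas phase that comes to -2.5 kcal/mol.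

What happens to the barrier in a continuum medium? Going from the gas phase to the SMD (solvation model based on density) continuum model of acetonitrile at B3LYP-D3(BJ)/def2-SVP, in electronic energy, lowers the barrier, counted from the reactant at its lowest located minimum, by 2.5 kcal/mol. The other medium treated with this model is toluene, where going from the gas phase to the SMD (solvation model based on density) continuum model of toluene at B3LYP-D3(BJ)/def2-SVP, in electronic energy, lowers the barrier, counted from the reactant at its lowest located minimum, by 1.5 kcal/mol.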